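`C[Si](C)(C)C[N:4]=[N+:8]=[N-:5].C[C:6]#[C:1]Br`

The ring of atoms in which the bonds change at the saddle point of this step has five members, N4, N8, N5, C6 and C1, and they are drawn in the reaction `C[Si](C)(C)C[N:4]=[N+:8]=[N-:5].C[C:6]#[C:1]Br>>C[Si](C)(C)C[n:4]1[n:8][n:5][c:6](C)[c:1]1Br`. The step drawn here, read from left to right, is a 1,3-dipolar cycloaddition of an azide to an alkyne. Three of the five atoms come from the azide `C[Si](C)(C)C[N:4]=[N+:8]=[N-:5]`, where they stand in an unbranched chain. N4 is the substituted end of that chain, N8 its centre with the formal positive charge, and N5 its terminal atom with the formal negative charge. The substituent on N4 is a trimethylsilylmethyl group: a methylene carbon bonded to N4 and to a silicon atom, and that silicon atom bears three methyl groups. N8 and N5 carry no group. The other two atoms come from the alkyne `C[C:6]#[C:1]Br`, where C1 and C6 are joined by a triple bond. C1 bears a bromine atom and C6 bears a methyl group, so the two ends of the alkyne differ. Neither reactant holds a ring, and no hydrogen atom sits on any of the five atoms. Two bonds form in this step, and each links one end of the azide chain to one end of the alkyne. N4-C1 joins the substituted nitrogen to the carbon bearing bromine, and N5-C6 joins the terminal nitrogen to the carbon bearing the methyl group. No bond breaks as drawn. The azide shows N4-N8 and N8-N5 as double bonds, the alkyne shows C1-C6 as a triple bond, and in the product `C[c:6]1[n:5][n:8][n:4](C[Si](C)(C)C)[c:1]1Br`, a triazole, all three are ring bonds. The groups keep their places there: the trimethylsilylmethyl group stays on N4, the bromine atom on C1 and the methyl group on C6. The bromine atom thus sits on the ring carbon next to N4, and the methyl group on the ring carbon next to N5. C1 and C6 remain bonded to each other, so these two substituents stand on adjacent ring carbons. N8 lies between N4 and N5 and bears no group, and the formal charges of the azide are absent from the drawn product. At B3LYP-D3(BJ)/def2-SVP in the gas phase: electronic energies, counted from the complex of the two partners; a bond's progress is the share made of its change in Wiberg bond order between the path's two ends. The barrier comes to 18.7 kcal/mol, the reaction energy to -73.8 kcal/mol. At the saddle point N4-C1 measures 2.19 Å (bond order 0.27) and N5-C6 measures 2.25 Å (bond order 0.26). The 145 steps of its class, computed alike, have a median of 22% for how far the two forming bonds have come at the saddle point, and eight of ten lie between 21% and 24%; here it is 20% on the mean: this step lies at the lower edge of that span, within a point of its end. Up to a reaction energy of -66.6 kcal/mol, their median, these steps make up the more downhill half, with saddle points at a median of 21%; the other half at 22%: within a point of each other: in this class the two halves do not part; this step is of the more downhill half. Its class beside two others computed alike, in the order of their median reaction energies; each gives that median and the median of how far the bonds have come at the saddle points: this step's class, 145 steps: -66.6 kcal/mol, 22%; a transfer of two hydrogens from formic acid to an imine, drawn as one step, 37 steps: -17.3 kcal/mol, 50%; a loss of dihydrogen from a five-membered ring (a 1,4-elimination across the ring), 128 steps: +10.1 kcal/mol, 47%. In this step's class the bonds have come within 2 points of the class's median in eight of ten or more of the steps: so much to allow for on a next step of the class.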